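Student: How high is the barrier when `OC[C:4]1([CH2:6][OH:2])CO1` splits off formaldehyde, and what does the transition state look like?

Tutor: Let me begin with what a forecaster thought on seeing only the structures. The forecaster pictured a single event in which a hydroxymethyl group leaves the ring carbon while its hydroxyl hydrogen moves across to that carbon. The forecaster reasoned that a hydrogen passing between two atoms with only one further atom between them would have an awkward geometry. It reasoned that a ring of four reacting atoms should therefore cost a great deal of energy. The forecaster thought that the ring oxygen next to C4 and the branching at C4 would help somewhat as the carbon-carbon bond lengthens, and that the new carbonyl group would supply the driving force. It expected the barrier to come out somewhat under that of an unsubstituted alcohol. For the hydrogen, the forecaster pictured a place roughly midway between oxygen and carbon. It reasoned that the oxygen-hydrogen bond should be the stronger one and should break late, so that the hydrogen would stay a little closer to oxygen. The forecaster argued that such balanced bonding should give a central transition state.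

Now read the drawn structures yourself. The labelled reaction is `OC[C:4]1([CH2:6][OH:2])CO1>>OC[C@H:4]1CO1.[O:2]=[CH2:6]`. C4 belongs to the epoxide ring and carries two hydroxymethyl groups. In one of them, C6-C4 breaks and O2-H2 breaks, while C4-H2 forms. The products are `OC[C@H:4]1CO1` and `[CH2:6]=[O:2]`, and the epoxide ring is still there in the former. The atoms C4, C6, O2 and H2 make up the ring of four atoms at the transition state.

What does the geometry look like there? The starting molecule has an O2-H2 distance of 0.97 Å at the reactant end of the path and a C6-C4 distance of 1.52 Å. At the saddle point the calculation gives 1.41 Å for C4-H2 and 1.36 Å for O2-H2 and 2.01 Å for C6-C4 at the transition state.

How much of the bonding has changed at that point? A word on definitions: charges are IAO charges and bond orders are Wiberg bond orders in the IAO basis, at B3LYP-D3(BJ)/def2-SVP. The calculation then finds that C4-H2 has covered 27% of the way to its product bond order at the transition state, and that O2-H2 has covered 74% of the way to its product bond order. For the carbon-carbon bond, C6-C4 has covered 62% of the way to its product bond order. By bond order, then, O2-H2 breaks earlier than the forecaster guessed, though the hydrogen does stay a little closer to oxygen. Over the set, the three forming and breaking bonds have made 54% of their change in bond order on average. On the course of the path, along the path the bonds change in one stage.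

Now we need energies, and a convention for them: energies are given in electronic energy at ωB97M-V/def2-TZVP//B3LYP-D3(BJ)/def2-SVP in the gas phase, unless something else is named, and a barrier is counted from the minimum at the reactant end of the path. The calculation gives a barrier of 101.2 kcal/mol in electronic energy above the minimum at the reactant end of the path at ωB97M-V/def2-TZVP//B3LYP-D3(BJ)/def2-SVP in the gas phase. For the whole step it gives a reaction energy of 22.2 kcal/mol in electronic energy between the minima at the two ends of the path at ωB97M-V/def2-TZVP//B3LYP-D3(BJ)/def2-SVP in the gas phase.

That leaves the comparison, item by item. On the height of the climb: the blind forecast of 72.0 kcal/mol for the barrier in electronic energy above the minimum at the reactant end of the path at ωB97M-V/def2-TZVP//B3LYP-D3(BJ)/def2-SVP in the gas phase came out 29.2 kcal/mol too low. On the carbon-hydrogen distance: the blind forecast of 1.45 Å for C4-H2 at the transition state came out 0.04 Å too long, which counts as a hit. On the oxygen-hydrogen distance: the forecast of 1.30 Å for O2-H2 came out 0.06 Å too short, which counts as a hit. On the position of the saddle point: the blind forecast that the transition state would be central holds: this is a central transition state.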